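Seeing `C1C[N+:1]([O-:4])=[CH:6]C1.C[C:3]#[C:7]C1CCC1>>C[C:3]1=[C:7](C2CCC2)[C@H:6]2CCC[N:1]2[O:4]1`, the forecaster expected that nothing on the triple bond would pull the two molecules together. As drawn, from left to right, this step is a 1,3-dipolar cycloaddition of a nitrone to an alkyne. Partner A is `[O-:4][N+:1]1=[CH:6]CCC1`, which bears N1, O4 and C6, and partner B is `C[C:3]#[C:7]C1CCC1`, which bears C3 and C7. As drawn, C6 of the nitrone must bond to C7, the alkyne carbon that bears the cyclobutyl group, and O4 must bond to C3, the alkyne carbon that bears the methyl group. C6-N1 drops to a single bond, and C7-C3 drops to a double bond. The product carries a new five-membered ring that shares an edge with the ring of the nitrone.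

The forecaster reasoned that the barrier would come largely from the loss of freedom on bringing two molecules together. It expected an electronic barrier typical of an unactivated alkyne on top of that cost. The cyclobutyl group on C7 and the ring fusion at C6 and N1 were thought to add to the barrier. The forecaster concluded that these items would lead to one estimate of the free-energy barrier.

The forecaster reasoned that the largest orbital coefficient of the nitrone would sit on carbon, so that C6-C7 should be the shorter of the two forming bonds. It expected both forming bonds to be still long at the transition state. The forecaster judged the step strongly exothermic, since two new sigma bonds would replace a pi bond of the alkyne and the charge separation of the nitrone. It concluded that the transition state should be early.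

Turning to the calculation, the path has a single stage. For the frontier orbitals of the two molecules, the gap from the HOMO of partner A to the LUMO of partner B at B3LYP-D3(BJ)/def2-SVP, 7.0 eV, is larger than the gap from the HOMO of partner B to the LUMO of partner A at B3LYP-D3(BJ)/def2-SVP, 6.3 eV. What follows is free energy (low modes after Grimme, 1 M) at ωB97M-V/def2-TZVP on geometries from B3LYP-D3(BJ)/def2-SVP in the gas phase, with each barrier counted from the separated molecules, wherever nothing else is named. The energy of the saddle point can be split into what each partner pays to reach its shape and what the two regain from each other. At the saddle point, the 13.7 kcal/mol of electronic energy to distort partner A, the 12.8 kcal/mol of electronic energy to distort partner B and the electronic interaction energy of -17.0 kcal/mol between them add up to the barrier of 9.5 kcal/mol in electronic energy above the separated molecules at B3LYP-D3(BJ)/def2-SVP in the gas phase. The height of the climb in free energy comes next. The barrier in free energy (low modes after Grimme, 1 M) above the separated molecules in the gas phase, always with the saddle point and the minima on both sides as optimised at B3LYP-D3(BJ)/def2-SVP, comes to 22.4 kcal/mol at B3LYP-D3(BJ)/def2-SVP, 29.1 kcal/mol at M06-2X/def2-TZVP, 25.7 kcal/mol at PBE0-D3(BJ)/def2-TZVP, 29.3 kcal/mol at ωB97X-D/def2-TZVP and 27.1 kcal/mol at ωB97M-V/def2-TZVP. The blind forecast of 30.0 kcal/mol for the barrier in free energy (low modes after Grimme, 1 M) above the separated molecules at ωB97M-V/def2-TZVP//B3LYP-D3(BJ)/def2-SVP in the gas phase lies 2.9 kcal/mol over the calculated value. Across the whole step, the calculation gives a -32.9 kcal/mol reaction energy between the separate, relaxed molecules of the two sides, in free energy (low modes after Grimme, 1 M) at ωB97M-V/def2-TZVP//B3LYP-D3(BJ)/def2-SVP in the gas phase.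

Now the geometry of the saddle point. The optimised structure has a C6-C7 distance of 2.18 Å at the transition state, and the forecast of 2.20 Å for C6-C7 is 0.02 Å longer than the calculated value and counts as a hit. For the carbon-oxygen bond, the same structure shows an O4-C3 distance of 2.11 Å. The forecast of 2.28 Å for O4-C3 is 0.17 Å longer than the calculated value. The forecast that C6-C7 would be the shorter of the two forming bonds does not hold. At the product end, these two bonds stand at a C6-C7 distance of 1.51 Å at the product end of the path and an O4-C3 distance of 1.36 Å.

Electron counts and bond orders complete the description. Bond orders are Wiberg bond orders in the IAO basis and charges are IAO charges, at B3LYP-D3(BJ)/def2-SVP. Between the two molecules, partner A has given up 0.03 e of charge at the transition state, and partner B has taken up 0.03 e of charge at the transition state. The saddle point carries a bond order of 0.35 for C6-C7 at the transition state and a bond order of 0.31 for O4-C3. The bonds present from the start stand at a bond order of 1.35 for C6-N1, a bond order of 2.40 for C7-C3 and a bond order of 1.23 for O4-N1. Measured along the way to the product, C6-C7 has covered 35% of the way to its product bond order, and O4-C3 has covered 29% of the way to its product bond order. On average the two forming bonds stand at 32% of their change in bond order. The blind forecast that the transition state would be early holds: the transition state is early.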